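The bonds that have to be made and broken run between the named atoms of the reaction `O=C1C=CC(=O)[CH:2]=[C:7]1F.C[C:1](=[O:9])[O:3][OH:4]>>O=C1C=CC(=O)[C@H:2]2[C@:7]1(F)[O:4]2.C[C:1]([OH:9])=[O:3]`. As drawn, from left to right, this step is an epoxidation of an alkene by a peracid (the Prilezhaev reaction). The molecule that takes up oxygen is `O=C1C=CC(=O)[CH:2]=[C:7]1F`, a fluorinated benzoquinone: a six-membered carbon ring with two carbonyl groups opposite each other and two ring double bonds. One of these double bonds, C7-C2, is the reacting one. C7 carries the fluorine and is bonded to a carbonyl carbon; C2 carries a hydrogen and is bonded to the other carbonyl carbon. The second ring double bond bears hydrogen on both its carbons and stays as drawn. The oxidant is peracetic acid, `C[C:1](=[O:9])[O:3][OH:4]`. Its C1 carries the methyl group, is doubly bonded to O9 and singly bonded to O3; O3 is bonded to O4, and O4 carries H4. Three bonds form: C7-O4, C2-O4 and H4-O9. Two bonds break: O4-O3 and O4-H4. C7-C2 drops to a single bond, O3-C1 rises to a double bond, and C1-O9 drops to a single bond. H4 passes from O4 to O9 within the peracid, in the same step in which O4 passes to the two alkene carbons. The product `O=C1C=CC(=O)[C@H:2]2[C@:7]1(F)[O:4]2` holds a new three-membered ring of C2, C7 and O4, fused to the six-membered ring; C7 now bears fluorine and O4, C2 bears hydrogen and O4, and both are drawn as stereocentres. The other product, acetic acid `C[C:1]([OH:9])=[O:3]`, has O3 as its carbonyl oxygen and O9 as its hydroxyl oxygen, with H4 attached. Both barriers are electronic energies in the gas phase, counted from the separated molecules, on geometries from B3LYP-D3(BJ)/def2-SVP. This step's barrier is 17.3 kcal/mol at B3LYP-D3(BJ)/def2-SVP and 21.2 kcal/mol at B3LYP-D3(BJ)/def2-TZVP: it moves by +3.9 kcal/mol. Over 149 steps of the class, computed alike, that change has a median of +1.9 kcal/mol; its middle eight tenths run from +0.8 kcal/mol to +3.1 kcal/mol: this step lies over the upper end of that span. The barrier at B3LYP-D3(BJ)/def2-SVP with the class's median added came within 1.2 kcal/mol of the barrier at B3LYP-D3(BJ)/def2-TZVP in eight of ten or more of these steps: allow for as much on a next step of the class. On this step itself 17.3 kcal/mol with the median added gives 19.2 kcal/mol, 2.0 kcal/mol from the 21.2 kcal/mol at B3LYP-D3(BJ)/def2-TZVP: outside that allowance.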